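Start with what the drawings themselves show. In `Br[c:4]1o[cH:1][cH:6][cH:5]1` the bromine sits on C4, one of the two ring carbons bonded to the oxygen, and the other such carbon, C1, carries a hydrogen. C5 stands next to C4, and C6 next to C1. In `COC(=O)[CH:2]=[CH2:7]` the ester group sits on C2, and C7 is a bare methylene end.

Each of the two ring ends must find one alkene carbon, and that is the fork. The ortho paths join C4 to C2 and C1 to C7, as in `Br[c:4]1o[cH:1][cH:6][cH:5]1.COC(=O)[CH:2]=[CH2:7]>>COC(=O)[C@H:2]1[C@@:4]2(Br)O[C@H:1]([CH:6]=[CH:5]2)[CH2:7]1`. The meta paths join C4 to C7 and C1 to C2, as in `Br[c:4]1o[cH:1][cH:6][cH:5]1.COC(=O)[CH:2]=[CH2:7]>>COC(=O)[C@H:2]1[C@H:1]2O[C@:4](Br)([CH:5]=[CH:6]2)[CH2:7]1`. Each pairing goes by two names, exo and endo, which makes four paths. On every path two carbon-carbon bonds form, C2-C7 drops to a single bond, C5-C6 rises to a double bond, and C4-C5 and C6-C1 drop to single bonds.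

What can be said of the four barriers from the drawings alone? The forecaster reasoned that the bromine would push density through the ring to the opposite end, so that C1 would carry the larger share of the reacting orbital. It reasoned that the alkene would be most electrophilic at C7. The forecaster expected that C1 with C7 and C4 with C2 would be the best match, and that the meta paths would lose it. The forecaster expected that endo would lie below exo within each pairing, since the ester group would gain overlap and contact with the furan ring. The forecaster judged that the pairing effect would outweigh the endo-exo difference, so that both ortho paths should precede both meta paths.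

Energies are given in electronic energy at ωB97M-V/def2-TZVP//B3LYP-D3(BJ)/def2-SVP in the gas phase, unless something else is named, and a barrier is counted from the separated molecules. On the four barriers, the blind forecast that the barriers would rise in the order the endo ortho path, the exo ortho path, the endo meta path and the exo meta path does not hold: in rising order of the barrier in electronic energy above the separated molecules at ωB97M-V/def2-TZVP//B3LYP-D3(BJ)/def2-SVP in the gas phase: the endo ortho path, 16.9 kcal/mol, and the endo meta path, 17.0 kcal/mol, about the same; the exo meta path, 18.7 kcal/mol, and the exo ortho path, 18.7 kcal/mol, about the same.

Can the two endo paths be told apart? The barrier in electronic energy above the separated molecules at ωB97M-V/def2-TZVP//B3LYP-D3(BJ)/def2-SVP in the gas phase of the endo meta path and that of the endo ortho path lie 0.1 kcal/mol apart, which counts as about the same. The endo ortho path and the endo meta path lie too close to name a winner. Where do the two exo paths stand against the endo ortho path? The barrier in electronic energy above the separated molecules at ωB97M-V/def2-TZVP//B3LYP-D3(BJ)/def2-SVP in the gas phase of the exo ortho path lies 1.8 kcal/mol above that of the endo ortho path. The barrier in electronic energy above the separated molecules at ωB97M-V/def2-TZVP//B3LYP-D3(BJ)/def2-SVP in the gas phase of the exo meta path lies 1.8 kcal/mol above that of the endo ortho path. How wide is the whole field? The four paths span a range of 1.8 kcal/mol between the lowest and the highest value of the barrier in electronic energy above the separated molecules at ωB97M-V/def2-TZVP//B3LYP-D3(BJ)/def2-SVP in the gas phase in the series.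

What, then, tells the transition states apart? All four have a ring of six reacting atoms. Anything said of how far a bond has come needs its terms fixed: the charges are IAO charges and the bond orders are of Wiberg's kind, in the IAO basis, at B3LYP-D3(BJ)/def2-SVP. Where on the path does each saddle point stand? The transition state is central in all four paths.

Do the two new bonds keep pace on the ortho paths? C1-C7 at the transition state of the exo ortho path, 1.96 Å, is shorter than C4-C2, 2.37 Å, and at the transition state of the exo ortho path, C1-C7 is further along than C4-C2. C4-C2 at the transition state of the endo ortho path, 2.34 Å, is longer than C1-C7, 1.96 Å, and at the transition state of the endo ortho path, C1-C7 is further along than C4-C2. On the meta paths the contacts to read are C4-C7 and C1-C2. C4-C7 at the transition state of the exo meta path, 2.00 Å, is shorter than C1-C2, 2.28 Å. C4-C7 at the transition state of the endo meta path, 1.98 Å, is shorter than C1-C2, 2.30 Å.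

Do the charges on the reacting carbons differ between the two endo paths? The ring ends of the endo ortho transition state carry 0.11 e on C4 at the transition state of the endo ortho path and 0.06 e on C1. Its alkene carbons carry -0.23 e on C2 and -0.26 e on C7. The ring ends of the endo meta transition state carry 0.12 e on C4 at the transition state of the endo meta path and 0.07 e on C1. Its alkene carbons carry -0.25 e on C7 and -0.23 e on C2.

What lies on the far side of each barrier? The calculation gives the exo ortho path a reaction energy on the exo ortho path of -15.9 kcal/mol in electronic energy between the separate, relaxed molecules of the two sides at ωB97M-V/def2-TZVP//B3LYP-D3(BJ)/def2-SVP in the gas phase. The endo ortho path has a reaction energy on the endo ortho path of -16.9 kcal/mol in electronic energy between the separate, relaxed molecules of the two sides at ωB97M-V/def2-TZVP//B3LYP-D3(BJ)/def2-SVP in the gas phase. The exo meta path has a reaction energy on the exo meta path of -17.2 kcal/mol in electronic energy between the separate, relaxed molecules of the two sides at ωB97M-V/def2-TZVP//B3LYP-D3(BJ)/def2-SVP in the gas phase. The endo meta path comes to a reaction energy on the endo meta path of -17.9 kcal/mol in electronic energy between the separate, relaxed molecules of the two sides at ωB97M-V/def2-TZVP//B3LYP-D3(BJ)/def2-SVP in the gas phase.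

How do the barriers read with the method used for the geometries? The exo ortho path has a barrier on the exo ortho path of 14.4 kcal/mol in electronic energy above the separated molecules at B3LYP-D3(BJ)/def2-SVP in the gas phase. The endo ortho path shows a barrier on the endo ortho path of 12.7 kcal/mol in electronic energy above the separated molecules at B3LYP-D3(BJ)/def2-SVP in the gas phase. The exo meta path has a barrier on the exo meta path of 15.2 kcal/mol in electronic energy above the separated molecules at B3LYP-D3(BJ)/def2-SVP in the gas phase. The endo meta path shows a barrier on the endo meta path of 13.4 kcal/mol in electronic energy above the separated molecules at B3LYP-D3(BJ)/def2-SVP in the gas phase.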